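What has to happen to the bonds in `C[C:8]#[N+:2][CH-:10][C:7](Cl)=[C:3](C)[CH3:4]>>C/[CH:8]=[N:2]/[CH:10]=[C:7](/Cl)[C:3](C)=[CH2:4]`?

The bond to make is H4-C8, and the bond to break is H4-C4. As drawn, from left to right, this step is a [1,6] shift of hydrogen from a methyl group, cis to the dipole on the far carbon of the vinyl group, to the nitrile carbon of a C-vinyl nitrile ylide, giving a 2-azatriene. In the reactant, N2 has a formal positive charge and a triple bond to C8, and C10, bonded to N2, has a formal negative charge and one hydrogen. C8 carries a methyl group besides N2. C7 bears the chlorine and a double bond to C3, and C3 carries two methyl groups; the carbon of one of them is C4, which holds H4. In the product, C8 bears the former H4, its methyl group and a double bond to N2. C4-C3 rises to a double bond, with C4 as a methylene end. C3-C7 drops to a single bond, and C7-C10 rises to a double bond.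

As its zero a barrier has the reactant at its lowest located minimum; the geometries are those optimised in the gas phase, and a solvent model enters by single-point energies on them; every barrier here is an electronic energy at B3LYP-D3(BJ)/def2-SVP. From the gas phase to a conductor-like polarizable continuum model of acetonitrile this step's barrier goes from 12.0 kcal/mol to 12.9 kcal/mol, and the shift is +0.9 kcal/mol. Across the 166 steps counted in this class, this change of medium moves the barrier by +1.2 kcal/mol in the median; +0.8 kcal/mol to +1.5 kcal/mol covers eight of ten steps; this step, itself not counted, lies within that span. Should a further step of the class come up, add 1.2 kcal/mol to the value in the gas phase, and the result estimates that step's barrier in the conductor-like model of acetonitrile; the margin on that is 0.4 kcal/mol, the farthest that the span runs from its median; the margin takes up the spread of the shift: how near a continuum model comes to a real solvent is another matter. With this step's own numbers the rule reads 12.0 kcal/mol plus 1.2 kcal/mol, or 13.2 kcal/mol, and the calculation in the conductor-like model of acetonitrile has 12.9 kcal/mol, a distance of 0.3 kcal/mol, inside the margin; without the 1.2 kcal/mol of the rule the gap is 0.9 kcal/mol.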